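`Br[c:3]1o[cH:8][cH:2][cH:1]1.COC(=O)[C:5](Br)=[CH2:6]`

Two bonds have to be made, C3-C6 and C8-C5; none is broken outright. Read the partners as drawn: `Br[c:3]1o[cH:8][cH:2][cH:1]1` is a five-membered ring with oxygen between C3 and C8, and bromine on C3; `COC(=O)[C:5](Br)=[CH2:6]` carries bromine and the ester group on C5, with C6 as its methylene end. In the same step C3-C1 drops to a single bond, C2-C8 drops to a single bond, C6-C5 drops to a single bond, and C1-C2 rises to a double bond. The result is the bicycle `COC(=O)[C@@:5]1(Br)[CH2:6][C@:3]2(Br)[CH:1]=[CH:2][C@H:8]1O2`, with oxygen bridging C3 and C8. At the saddle point the reacting atoms form a ring of six, and the approach is exo.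

What has to be known before any energy is quoted? Its convention. Here it is: unless something else is named, an energy here is an electronic energy at B3LYP-D3(BJ)/def2-SVP in the gas phase, and a barrier is counted from the separated molecules. The saddle point and the minima on both sides were optimised at that level; every other level enters as a single point on those structures.

How high is the climb at the geometry's own level? The calculation finds a 14.1 kcal/mol barrier in electronic energy above the separated molecules at B3LYP-D3(BJ)/def2-SVP in the gas phase. And what lies on the far side? The product side comes out with a -13.9 kcal/mol reaction energy in electronic energy between the separate, relaxed molecules of the two sides at B3LYP-D3(BJ)/def2-SVP in the gas phase.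

A sceptic now asks how far that number belongs to the level. Keep the name of the functional and change the basis set: what then? The single points yield a 13.2 kcal/mol barrier in electronic energy above the separated molecules at B3LYP-D3(BJ)/6-31G(d)//B3LYP-D3(BJ)/def2-SVP in the gas phase. As for the shift, set against B3LYP-D3(BJ)/def2-SVP, B3LYP-D3(BJ)/6-31G(d)//B3LYP-D3(BJ)/def2-SVP moves the barrier, counted from the separated molecules, by 1.0 kcal/mol, which counts as about the same, both in electronic energy in the gas phase. The reaction energy there is a -16.3 kcal/mol reaction energy in electronic energy between the separate, relaxed molecules of the two sides at B3LYP-D3(BJ)/6-31G(d)//B3LYP-D3(BJ)/def2-SVP in the gas phase.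

What does the next name in the series say, with that same basis set? Computed on the same structures is a 15.3 kcal/mol barrier in electronic energy above the separated molecules at M06-2X/6-31G(d)//B3LYP-D3(BJ)/def2-SVP in the gas phase. Set against B3LYP-D3(BJ)/def2-SVP, M06-2X/6-31G(d)//B3LYP-D3(BJ)/def2-SVP raises the barrier, counted from the separated molecules, by 1.2 kcal/mol, both in electronic energy in the gas phase. Beside it stands a -19.3 kcal/mol reaction energy in electronic energy between the separate, relaxed molecules of the two sides at M06-2X/6-31G(d)//B3LYP-D3(BJ)/def2-SVP in the gas phase.

One level remains. Its reaction energy is a -13.5 kcal/mol reaction energy in electronic energy between the separate, relaxed molecules of the two sides at M06-2X/def2-TZVP//B3LYP-D3(BJ)/def2-SVP in the gas phase. For the climb it has a 19.1 kcal/mol barrier in electronic energy above the separated molecules at M06-2X/def2-TZVP//B3LYP-D3(BJ)/def2-SVP in the gas phase. How large is the distance from the starting value? Set against B3LYP-D3(BJ)/def2-SVP, M06-2X/def2-TZVP//B3LYP-D3(BJ)/def2-SVP raises the barrier, counted from the separated molecules, by 5.0 kcal/mol, both in electronic energy in the gas phase.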